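The bonds to be made and broken are read from the reaction as drawn, `c1ccc(-[c:1]2nc[cH:8][n:4][n:7]2)cc1.C[C:9]#[C:2]Br>>C[c:9]1[cH:8]cn[c:1](-c2ccccc2)[c:2]1Br.[N:4]#[N:7]`: C1-C2 and C8-C9 form, C1-N7 and N4-C8 break. As drawn, from left to right, this step is a Diels-Alder reaction of a triazine or pyridazine with an alkyne in which dinitrogen leaves in the same kinetic step. From the saddle point the path followed at this level leads down to the aromatic ring and dinitrogen and passes the bicyclic adduct's geometry without stopping at a minimum. The triazine `c1ccc(-[c:1]2nc[cH:8][n:4][n:7]2)cc1` is a six-membered ring of three carbon atoms and three nitrogen atoms. Going round it from C1, the ring passes N7, N4 and C8, then an unlabelled carbon bearing hydrogen and an unlabelled nitrogen that closes back onto C1. C1 carries a phenyl group and C8 carries one hydrogen atom, and these two carbons stand opposite each other across the ring. N7 and N4 are direct neighbours and lie on one side of the ring between C1 and C8. The alkyne `C[C:9]#[C:2]Br` has C2-C9 as its triple bond, with a bromine atom on C2 and a methyl group on C9. The new six-membered ring of the pyridine `C[c:9]1[cH:8]cn[c:1](-c2ccccc2)[c:2]1Br` contains C1, C2, C9 and C8 beside the two unlabelled ring atoms, and C2-C9 is now one of its ring bonds. In this ring the phenyl group on C1 and the bromine atom on C2 stand on neighbouring carbons, as do the bromine atom and the methyl group on C9. N4 and N7 leave as `[N:4]#[N:7]`, in which N7-N4 rises to a triple bond. In this class two molecules meet at the saddle point; its barriers here are measured from the separated molecules, at B3LYP-D3(BJ)/def2-SVP, gas phase, on that level's own geometries and harmonic frequencies. No vibration is ever at rest; what all of them keep at absolute zero is the zero-point energy, and its change enters the barrier. This step has an electronic barrier of 21.0 kcal/mol; with zero-point energy it stands at 21.6 kcal/mol: a correction of +0.6 kcal/mol. Four in five of 40 counted steps of the class show a correction from +0.4 kcal/mol to +1.1 kcal/mol, median +0.7 kcal/mol; this step's correction lies inside that range. With 0.7 kcal/mol added, the electronic barrier met the barrier with zero-point energy within 0.4 kcal/mol in at least four of five counted steps; the same serves for a further step of the class. On this step the rule predicts 21.7 kcal/mol, the calculation finds 21.6 kcal/mol, 0.1 kcal/mol away, inside the margin.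

How often such an estimate holds was counted on some computed cases of the class; for further cases it may hold less often.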